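`CCc1cccc([C:1]2=[CH:2][C:10](=[O:6])[C:4](=[O:5])[O:3]2)c1`

The five-membered ring of the reactant holds one oxygen, O3, and four carbons. C1 carries the ethylphenyl group and is double-bonded to C2, which bears a hydrogen. C2 is joined to the ketone carbon C10 with its oxygen O6, and C10 is joined to a second carbonyl carbon, C4 with O5, which closes the ring through O3. The reaction as drawn is `CCc1cccc([C:1]2=[CH:2][C:10](=[O:6])[C:4](=[O:5])[O:3]2)c1>>CCc1cccc([C:1]([CH:2]=[C:10]=[O:6])=[O:3])c1.[C-:4]#[O+:5]`. As drawn, from left to right, this step is a loss of carbon monoxide from a furan-2,3-dione to an alpha-oxoketene. Both bonds that break, O3-C4 and C4-C10, end on C4, so C4 leaves with O5 as carbon monoxide. O3-C1 rises to a double bond, C10-C2 rises to a double bond and C4-O5 rises to a triple bond, while C2-C1 drops to a single bond.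

The forecaster reasoned that the aryl group on C1 should help the transition state by stabilising the developing carbonyl. The forecaster expected a step that would go on heating and would stay slow at room temperature. The forecaster reasoned that two broken single bonds would be set against the strong bond of carbon monoxide and a ketene conjugated with the aryl ring. It expected the electronic balance to be close to thermoneutral and slightly uphill.

Barriers are counted from the reactant at its lowest located minimum; unless something else is named they are given in electronic energy, in the gas phase, at ωB97M-V/def2-TZVP//B3LYP-D3(BJ)/def2-SVP. The calculation gives the step a barrier in electronic energy above the reactant at its lowest located minimum at ωB97M-V/def2-TZVP//B3LYP-D3(BJ)/def2-SVP in the gas phase that comes to 28.5 kcal/mol. The blind forecast of 29.0 kcal/mol for the barrier in electronic energy above the reactant at its lowest located minimum at ωB97M-V/def2-TZVP//B3LYP-D3(BJ)/def2-SVP in the gas phase came out 0.5 kcal/mol too high, which counts as a hit.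

Zero-point energy comes in with a barrier in electronic energy with zero-point energy above the reactant at its lowest located minimum at ωB97M-V/def2-TZVP//B3LYP-D3(BJ)/def2-SVP in the gas phase that comes to 25.7 kcal/mol. Enthalpy comes next, with a barrier in enthalpy above the reactant at its lowest located minimum at ωB97M-V/def2-TZVP//B3LYP-D3(BJ)/def2-SVP in the gas phase that comes to 26.4 kcal/mol. The free energy of activation is the difference in Gibbs free energy between the saddle point and the reactant, the quantity that enters the rate of a step. Free energy enters with a barrier in free energy (harmonic, 1 atm) above the reactant at its lowest located minimum at ωB97M-V/def2-TZVP//B3LYP-D3(BJ)/def2-SVP in the gas phase that comes to 24.1 kcal/mol. Handling the low modes after Grimme gives a barrier in free energy (low modes after Grimme, 1 atm) above the reactant at its lowest located minimum at ωB97M-V/def2-TZVP//B3LYP-D3(BJ)/def2-SVP in the gas phase that comes to 24.6 kcal/mol. Passing to the other standard state, the harmonic treatment has a barrier in free energy (harmonic, 1 M) above the reactant at its lowest located minimum at ωB97M-V/def2-TZVP//B3LYP-D3(BJ)/def2-SVP in the gas phase that comes to 24.1 kcal/mol. The low-mode treatment there has a barrier in free energy (low modes after Grimme, 1 M) above the reactant at its lowest located minimum at ωB97M-V/def2-TZVP//B3LYP-D3(BJ)/def2-SVP in the gas phase that comes to 24.6 kcal/mol.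

The same geometries can be passed to other levels. Keeping the structures of the saddle point and of the minima on both sides as B3LYP-D3(BJ)/def2-SVP gave them, the barrier in electronic energy above the reactant at its lowest located minimum in the gas phase is 28.7 kcal/mol at B3LYP-D3(BJ)/def2-SVP, 31.3 kcal/mol at M06-2X/6-31G(d), 35.0 kcal/mol at PBE0-D3(BJ)/def2-SVP, 29.7 kcal/mol at ωB97X-D/6-311+G(d,p) and 28.5 kcal/mol at ωB97M-V/def2-TZVP. Going from B3LYP-D3(BJ)/def2-SVP to M06-2X/6-31G(d)//B3LYP-D3(BJ)/def2-SVP, in electronic energy in the gas phase, raises the barrier, counted from the reactant at its lowest located minimum, by 2.6 kcal/mol. Going from B3LYP-D3(BJ)/def2-SVP to PBE0-D3(BJ)/def2-SVP//B3LYP-D3(BJ)/def2-SVP, in electronic energy in the gas phase, raises the barrier, counted from the reactant at its lowest located minimum, by 6.3 kcal/mol.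

Solvent comes last among these settings. Going from the gas phase to a conductor-like polarizable continuum model of toluene at B3LYP-D3(BJ)/def2-SVP, in electronic energy, raises the barrier, counted from the reactant at its lowest located minimum, by 1.9 kcal/mol. Going from the gas phase to the SMD (solvation model based on density) continuum model of toluene at B3LYP-D3(BJ)/def2-SVP, in electronic energy, raises the barrier, counted from the reactant at its lowest located minimum, by 3.0 kcal/mol. Going from the gas phase to a conductor-like polarizable continuum model of acetonitrile at B3LYP-D3(BJ)/def2-SVP, in electronic energy, raises the barrier, counted from the reactant at its lowest located minimum, by 3.4 kcal/mol. Going from the gas phase to the SMD (solvation model based on density) continuum model of acetonitrile at B3LYP-D3(BJ)/def2-SVP, in electronic energy, raises the barrier, counted from the reactant at its lowest located minimum, by 4.6 kcal/mol.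

The path ends with a 19.5 kcal/mol reaction energy in electronic energy between the minima at the two ends of the path at B3LYP-D3(BJ)/def2-SVP in the gas phase. The step also has a 12.7 kcal/mol reaction energy in electronic energy between the minima at the two ends of the path at ωB97M-V/def2-TZVP//B3LYP-D3(BJ)/def2-SVP in the gas phase. The calculation finds a 14.7 kcal/mol reaction energy in electronic energy between the separate, relaxed molecules of the two sides at ωB97M-V/def2-TZVP//B3LYP-D3(BJ)/def2-SVP in the gas phase. The blind forecast of 4.0 kcal/mol for the reaction energy in electronic energy between the separate, relaxed molecules of the two sides at ωB97M-V/def2-TZVP//B3LYP-D3(BJ)/def2-SVP in the gas phase came out 10.7 kcal/mol too low.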